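`CCCC[N+:9]([B-:8](F)(F)[CH2:2][CH:6]=[CH2:1])=[CH2:5]>>CCCC[N:9]([B:8](F)F)[CH2:5][CH2:1][CH:6]=[CH2:2]`

`F[B-:8](F)([CH2:2][CH:6]=[CH2:1])[N+:9](Cc1ccco1)=[CH2:5]>>F[B:8](F)[N:9](Cc1ccco1)[CH2:5][CH2:1][CH:6]=[CH2:2]`

Taken from left to right as drawn, each of the two reactions is a transfer of the allyl group from boron to the imine carbon within the adduct of an allylborane with an imine, over a ring of six, giving an aminoborane.

The single change between the two structures is one group: a propyl group in the propyl member, a 2-furyl group in the 2-furyl member. Atom labels are the same in both, so I'm writing the bonds down once for the pair.

Left-hand side of each reaction: one molecule with two formal charges, negative on B8 and positive on N9. B8 carries two fluorines and an allyl group, attached through C2, with the double bond between C1 and C6. B8 is also bonded to N9, and N9 has a double bond to C5, a methylene end.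

Right-hand side: one molecule, the aminoborane, with neither formal charge left. C1-C5 is the new bond, and C2-B8 breaks. C1-C6 drops to a single bond, C6-C2 rises to a double bond, and N9-C5 drops to a single bond. C2 is now the methylene end of the chain, and that chain hangs on N9 through C5.

Position of the changed group, same on both sides: it is bonded to a methylene carbon, and that carbon is bonded to N9. So the group stands two bonds from N9, an atom whose bonds change.

Only the kind of energy changes; level and medium stay B3LYP-D3(BJ)/def2-SVP and the gas phase; lower means further towards the negative; at 1.0 kcal/mol or less apart, two reaction energies are too close to call; one definition serves both members: right-hand side less left-hand side, taken between the reactant and the product, each at its lowest located minimum; reactants and products keep the structures optimised at B3LYP-D3(BJ)/def2-SVP, where their harmonic frequencies are computed as well; in the free energies the temperature is 298.15 K and each molecule is an ideal gas at 1 atm.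

The propyl member has a reaction energy of -22.4 kcal/mol in electronic energy, the 2-furyl member one of -24.4 kcal/mol; the difference comes to 2.0 kcal/mol, and the lower value belongs to the 2-furyl member.

In free energy the reaction energy of the propyl member is -21.1 kcal/mol and that of the 2-furyl member -23.0 kcal/mol: a difference of 1.9 kcal/mol, and the 2-furyl member lies lower.

The difference, the 2-furyl member's reaction energy less the propyl member's, is itself a reaction energy: that of a formal exchange, the 2-furyl member's reaction run forwards and the propyl member's run backwards.

As the kind of energy changes, the propyl member's reaction energy shifts by +1.3 kcal/mol, the 2-furyl member's by +1.4 kcal/mol; the difference reads -2.0 kcal/mol in electronic energy and -1.9 kcal/mol in free energy and so changes by 0.1 kcal/mol.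

In this class, where 182 pairs of 134 reactions are counted, 0.5 kcal/mol is the median size of a difference's change, 1.7 kcal/mol that of a reaction energy's shift; in eight pairs out of ten the change is 0.9 kcal/mol or less; a lower member is named in electronic energy in 102 pairs; in free energy that member stays lower in 87, gives way in none, and the call is too close in 15; the pairs counted for the class include this pair.

For a pair of the class that was not counted, take the difference in free energy to be its value in electronic energy: within 0.9 kcal/mol of that value eight times out of ten; in 87 of the 102 ranked pairs the lower member stays the same; single reaction energies are shifted at least twice as much, 1.7 kcal/mol against 0.5 kcal/mol in the median; the counts compare one setting with the other and give no verdict on the harmonic treatment.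

Carried over unchanged, this pair's difference would be off by 0.1 kcal/mol, within the 0.9 kcal/mol allowed; the ranking is the same both times: the 2-furyl member lies lower in electronic energy and in free energy.

How often such an estimate holds was counted on some computed cases of the class; for further cases it may hold less often.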